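I start with `O=[N+]([O-])/[CH:6]=[CH:1]/[CH:8]=[CH2:3]`. A nitro group sits on C6, at one end of the chain C6, C1, C8, C3. C6 is double-bonded to C1, and C8 is double-bonded to C3. C3 is a bare methylene end. Then I take `C/[N:9]=[CH:4]/C1OCCO1`. N9 carries a methyl group and is double-bonded to C4. C4 carries a dioxolane ring. I write the whole step out: `O=[N+]([O-])/[CH:6]=[CH:1]/[CH:8]=[CH2:3].C/[N:9]=[CH:4]/C1OCCO1>>C[N:9]1[C@@H:6]([N+](=O)[O-])[CH:1]=[CH:8][CH2:3][C@@H:4]1C1OCCO1`.

The step drawn here, read from left to right, is a hetero-Diels-Alder reaction of a diene with a heterodienophile.

The drawing tells me the job. C3-C4 is a new bond and C6-N9 is a new bond. C8-C1 rises to a double bond, while C3-C8, C1-C6 and C4-N9 each drop to a single bond. The product has a six-membered ring, with the nitro group on C6 and the dioxolane ring on C4. The transition state here is exo, with six reacting atoms in its ring.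

How high should the climb be? The forecaster reasoned that the nitro group withdraws strongly from the diene. The forecaster reasoned that neither new bond has a clean donor-acceptor pairing. It argued that the nitro group takes conjugation from the diene that the product does not recover. It expected a barrier above that of a well-matched diene and dienophile.

The forecaster reasoned that two sigma bonds replacing two pi bonds should run strongly downhill. It expected the carbon-nitrogen sigma bond made from the imine pi bond to reduce the gain. It expected the lost nitro-diene conjugation to reduce the gain too.

Now I need an energy. Energies are given in electronic energy at ωB97M-V/def2-TZVP//B3LYP-D3(BJ)/def2-SVP in the gas phase and a barrier is counted from the separated molecules, unless something else is named. The calculation arrives at an 18.5 kcal/mol barrier above the separated molecules, in electronic energy at ωB97M-V/def2-TZVP//B3LYP-D3(BJ)/def2-SVP in the gas phase. The blind forecast of 27.0 kcal/mol for the barrier in electronic energy above the separated molecules at ωB97M-V/def2-TZVP//B3LYP-D3(BJ)/def2-SVP in the gas phase lies 8.5 kcal/mol over the calculated value.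

Next I ask where the count starts. The complex of the two partners is the other zero. From there I get a 22.5 kcal/mol barrier above the complex of the two partners, in electronic energy at ωB97M-V/def2-TZVP//B3LYP-D3(BJ)/def2-SVP in the gas phase. I commit to that and look at the geometry's own level. Counted from the complex of the two partners the barrier in electronic energy at B3LYP-D3(BJ)/def2-SVP in the gas phase is 8.9 kcal/mol higher than counted from the separated molecules. The depth of the complex is no sharp number here: in a double-zeta basis close partners borrow each other's basis functions, and that lowers both the complex and the transition state by a few kcal/mol against the separated molecules.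

Now I keep the geometries and change the level. On the geometries optimised at B3LYP-D3(BJ)/def2-SVP, the saddle point's and those of the minima on both sides, the barrier in electronic energy above the separated molecules in the gas phase comes to 9.2 kcal/mol at B3LYP-D3(BJ)/def2-SVP, 10.6 kcal/mol at B3LYP-D3(BJ)/6-31G(d), 12.9 kcal/mol at ωB97X-D/def2-SVP and 18.5 kcal/mol at ωB97M-V/def2-TZVP. I take the shifts one at a time. Going from B3LYP-D3(BJ)/def2-SVP to B3LYP-D3(BJ)/6-31G(d)//B3LYP-D3(BJ)/def2-SVP, in electronic energy in the gas phase, raises the barrier, counted from the separated molecules, by 1.4 kcal/mol. The other shift belongs to the range-separated functional's column. Going from B3LYP-D3(BJ)/def2-SVP to ωB97X-D/def2-SVP//B3LYP-D3(BJ)/def2-SVP, in electronic energy in the gas phase, raises the barrier, counted from the separated molecules, by 3.7 kcal/mol.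

I add the media last. Acetonitrile comes with two models. The barrier, counted from the separated molecules, rises by 4.9 kcal/mol on the way from the gas phase into a conductor-like polarizable continuum model of acetonitrile, at B3LYP-D3(BJ)/def2-SVP, in electronic energy, and the barrier, counted from the separated molecules, rises by 4.4 kcal/mol on the way from the gas phase into the SMD (solvation model based on density) continuum model of acetonitrile, at B3LYP-D3(BJ)/def2-SVP, in electronic energy. Toluene is the other medium. The barrier, counted from the separated molecules, rises by 2.7 kcal/mol on the way from the gas phase into a conductor-like polarizable continuum model of toluene, at B3LYP-D3(BJ)/def2-SVP, in electronic energy, and the barrier, counted from the separated molecules, rises by 2.6 kcal/mol on the way from the gas phase into the SMD (solvation model based on density) continuum model of toluene, at B3LYP-D3(BJ)/def2-SVP, in electronic energy.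

Where does the step lead? The two sides show a reaction energy of -40.4 kcal/mol between the separate, relaxed molecules of the two sides, in electronic energy at ωB97M-V/def2-TZVP//B3LYP-D3(BJ)/def2-SVP in the gas phase. The blind forecast of -23.0 kcal/mol for the reaction energy in electronic energy between the separate, relaxed molecules of the two sides at ωB97M-V/def2-TZVP//B3LYP-D3(BJ)/def2-SVP in the gas phase lies 17.4 kcal/mol over the calculated value. The path ends with a reaction energy of -28.2 kcal/mol between the minima at the two ends of the path, in electronic energy at ωB97M-V/def2-TZVP//B3LYP-D3(BJ)/def2-SVP in the gas phase. The same path also carries a reaction energy of -24.3 kcal/mol between the minima at the two ends of the path, in electronic energy at B3LYP-D3(BJ)/def2-SVP in the gas phase.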